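Exam question: in which of its two orientations does `[CH2-][N+]#CC` add across the double bond of `CCOC(=O)C=C(C)C` with the lower barrier, and what sets the two transition states apart?

Start with the atoms as drawn, `C[C:8]#[N+:3][CH2-:9]` and `CCOC(=O)[CH:4]=[C:5](C)C`. The three-atom unit runs from C8, which carries a methyl group, through N3, which carries the formal positive charge, to C9, a methylene end with the formal negative charge. In the other molecule, C4 carries the ester group and one hydrogen, while C5 carries two methyl groups and no hydrogen. Each end of the three-atom unit can reach either of these two carbons, and that is the fork. Does C5 bond to the methyl-bearing C8 or to the methylene end C9?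

The ethoxycarbonyl-bearing carbon at unsubstituted carbon path is drawn as `C[C:8]#[N+:3][CH2-:9].CCOC(=O)[CH:4]=[C:5](C)C>>CCOC(=O)[C@@H:4]1[CH2:9][N:3]=[C:8](C)[C:5]1(C)C`. C8-C5 forms and C9-C4 forms. Its product `CCOC(=O)[C@@H:4]1[CH2:9][N:3]=[C:8](C)[C:5]1(C)C` is a five-membered ring. In that ring, C5 stands next to C8, and the ester-bearing C4 stands next to C9.

The ethoxycarbonyl-bearing carbon at substituted carbon path is drawn as `C[C:8]#[N+:3][CH2-:9].CCOC(=O)[CH:4]=[C:5](C)C>>CCOC(=O)[C@@H:4]1[C:8](C)=[N:3][CH2:9][C:5]1(C)C`. C8-C4 forms and C9-C5 forms. Its product `CCOC(=O)[C@@H:4]1[C:8](C)=[N:3][CH2:9][C:5]1(C)C` is again a five-membered ring. Here the ester-bearing C4 stands next to C8, and C5 stands next to C9.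

The two products share several features. In each, C5-C4 drops to a single bond, C5 has four carbon neighbours, and N3 lies between C8 and C9 with a double bond to C8. The paths differ only in which ends are joined.

For the rest of the answer, by bond order is meant the Wiberg bond order in the IAO basis, by charge the IAO charge, at B3LYP-D3(BJ)/def2-SVP. Two questions stay open. How far have the forming bonds come at each transition state, and how high is each barrier?

In both transition states, the ester carbonyl group is s-cis to the reacting C5-C4 double bond. For the pair C8-C5 and C9-C4, the two forming bonds have made 22% of their change in bond order on average at the transition state of the ethoxycarbonyl-bearing carbon at unsubstituted carbon path. That saddle point shows a synchronicity of 0.73 at the transition state of the ethoxycarbonyl-bearing carbon at unsubstituted carbon path. For the pair C8-C4 and C9-C5, the two forming bonds have made 22% of their change in bond order on average at the transition state of the ethoxycarbonyl-bearing carbon at substituted carbon path. That saddle point shows a synchronicity of 0.79 at the transition state of the ethoxycarbonyl-bearing carbon at substituted carbon path. As for the position of these saddle points along their paths, the transition state is early in both paths.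

Now the heights. The level is ωB97M-V/def2-TZVP//B3LYP-D3(BJ)/def2-SVP in the gas phase and the energies are given in electronic energy, unless something else is named; a barrier is counted from the separated molecules. Setting the two orientations side by side, from the ethoxycarbonyl-bearing carbon at unsubstituted carbon path to the ethoxycarbonyl-bearing carbon at substituted carbon path the barrier in electronic energy above the separated molecules at ωB97M-V/def2-TZVP//B3LYP-D3(BJ)/def2-SVP in the gas phase goes up by 1.7 kcal/mol, from 3.0 kcal/mol to 4.7 kcal/mol. The verdict between the two orientations is this: the ethoxycarbonyl-bearing carbon at unsubstituted carbon path is favoured over the ethoxycarbonyl-bearing carbon at substituted carbon path, of the paths computed.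

What differs between the two transition states? Take the progress of the forming bonds. Here the mean share of their change in bond order that the two forming bonds have made at the transition state of the ethoxycarbonyl-bearing carbon at unsubstituted carbon path, 22%, and that at the transition state of the ethoxycarbonyl-bearing carbon at substituted carbon path, 22%, are about the same. How evenly do the two bonds of each path develop? In the calculation, the synchronicity at the transition state of the ethoxycarbonyl-bearing carbon at unsubstituted carbon path, 0.73, is smaller than that at the transition state of the ethoxycarbonyl-bearing carbon at substituted carbon path, 0.79.

And the charges? C9 is the methylene end, drawn with the formal negative charge, and its new bond goes to C4 on one path and to C5 on the other. The charge on C9 at the transition state of the ethoxycarbonyl-bearing carbon at unsubstituted carbon path, -0.23 e, is more positive than that at the transition state of the ethoxycarbonyl-bearing carbon at substituted carbon path, -0.27 e. On the ester-bearing carbon, the two saddle points show a charge of -0.27 e on C4 at the transition state of the ethoxycarbonyl-bearing carbon at unsubstituted carbon path beside a charge of -0.24 e on C4 at the transition state of the ethoxycarbonyl-bearing carbon at substituted carbon path. On the carbon with the two methyl groups, they show a charge of 0.07 e on C5 at the transition state of the ethoxycarbonyl-bearing carbon at unsubstituted carbon path beside a charge of 0.05 e on C5 at the transition state of the ethoxycarbonyl-bearing carbon at substituted carbon path.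

The two ring products can also be set beside each other as relaxed molecules. The ring `CCOC(=O)[C@@H]1CN=C(C)C1(C)C` comes to a reaction energy of -75.8 kcal/mol in electronic energy between the separate, relaxed molecules of the two sides at ωB97M-V/def2-TZVP//B3LYP-D3(BJ)/def2-SVP in the gas phase on the ethoxycarbonyl-bearing carbon at unsubstituted carbon path. The ring `CCOC(=O)[C@@H]1C(C)=NCC1(C)C` comes to a reaction energy of -74.8 kcal/mol in electronic energy between the separate, relaxed molecules of the two sides at ωB97M-V/def2-TZVP//B3LYP-D3(BJ)/def2-SVP in the gas phase on the ethoxycarbonyl-bearing carbon at substituted carbon path.

The method behind the geometries offers a second view of the gap, and there the barrier in electronic energy above the separated molecules at B3LYP-D3(BJ)/def2-SVP in the gas phase on the ethoxycarbonyl-bearing carbon at substituted carbon path, 1.3 kcal/mol, is higher than that on the ethoxycarbonyl-bearing carbon at unsubstituted carbon path, 0.1 kcal/mol.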